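Let us put the two reactants side by side on the board: `C[CH2:4][O:6][CH2:1][N:5]=O` and `C[CH2:4][O:6][CH:1](N)[N:5]=O`. In both, C1 sits between the ether oxygen O6 and the nitroso nitrogen N5, and the ethyl carbon C4 hangs on O6. The one thing we change is the group on C1: a hydrogen in one member, an amino group in the other. C1 is itself a reacting atom. Reading the products, C4-N5 forms, C4-O6 breaks, C1-N5 breaks, and C1-O6 rises to a double bond. The four reacting atoms make a ring of four atoms at the transition state. The carbonyl product is `C=O` for one member and `NC=O` for the other, with `CCN=O` beside it in both.

What would one say from the drawings alone? The forecaster reasoned that C1 would take on positive character where its bond to N5 is given up. It reasoned that the lone pair of the amino group should feed electron density into that centre and should weaken the bond to the nitroso nitrogen. The forecaster argued that the amide-type carbonyl product should be worth more than the bare carbonyl, and that part of this would be felt at the saddle point. For the hydrogen member, it thought that only the ether oxygen could help. The forecaster expected the amino member to have the lower barrier, and it expected the effect to be among the strongest that a single group could exert.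

Before any energy goes on the board, our convention: the level is B3LYP-D3/TZVP in the gas phase and the energies are given in electronic energy, unless something else is named; a barrier is counted from the reactant as the data set optimised it on its own. The energies are the RGD1 data set's own, at B3LYP-D3/TZVP; the set assigned each saddle point to its reaction with a trained classifier and reports no path followed from any of them at a DFT level; bond orders and charges are ours, at B3LYP-D3(BJ)/def2-SVP on the data set's geometries. On which of the two barriers stands where: the blind forecast that the amino member would have the lower barrier holds: the barrier in electronic energy at B3LYP-D3/TZVP in the gas phase (above the reactant as the data set optimised it on its own) for the hydrogen member, 54.2 kcal/mol, is higher than that for the amino member, 49.4 kcal/mol. As for the size of the gap, the blind forecast of 8.0 kcal/mol for the gap by which the amino member would lie below the other, both barriers taken in electronic energy at B3LYP-D3/TZVP in the gas phase (above the reactant as the data set optimised it on its own), came out 3.2 kcal/mol too large. In the calculation, the barrier in electronic energy at B3LYP-D3/TZVP in the gas phase (above the reactant as the data set optimised it on its own) of the amino member lies 4.8 kcal/mol below that of the hydrogen member.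

Now we look at the two saddle points, bond by bond. The amino group stands on C1. The bond we ask about next is C1-N5. A word on our measure: the bond orders are of Wiberg's kind, in the IAO basis, at B3LYP-D3(BJ)/def2-SVP on the data set's geometries. For this bond, the share of its change in bond order that C1-N5 has made at the transition state of the amino member, 36%, is larger than that at the transition state of the hydrogen member, 18%. In length, C1-N5 at the transition state of the amino member, 1.75 Å, is longer than that bond at the transition state of the hydrogen member, 1.58 Å.

Next the two bonds at the ethyl carbon C4. Here the two members are about the same in the share of its change in bond order that C4-N5 has made and the share of its change in bond order that C4-O6 has made, all at the transition state. Within the hydrogen member, at the transition state of the hydrogen member, C4-O6 is further along than C4-N5, and C4-N5 is further along than C1-N5 at the transition state of the hydrogen member. Within the amino member, C4-O6 is further along than C4-N5 at the transition state of the amino member, and at the transition state of the amino member, C1-N5 and C4-N5 are about equally far along. For the breaking bond to oxygen, C4-O6 at the transition state of the hydrogen member, 2.12 Å, is longer than that bond at the transition state of the amino member, 2.08 Å.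

Then the two product sides: the reaction energy in electronic energy at B3LYP-D3/TZVP in the gas phase (between the molecules of the two sides, each as the data set optimised it on its own) for the amino member, -12.6 kcal/mol, is lower than that for the hydrogen member, 9.1 kcal/mol.

And the length of the forming bond at the transition state?

In this pair the lower barrier in electronic energy at B3LYP-D3/TZVP in the gas phase goes with the longer C4-N5 distance at the transition state.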